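Start at the reactant end of the path: both ketenes intact, every bond as drawn. Labelled, the whole step runs `ClC=[C:7]=[O:4].C[C:8](C)=[C:5]=O>>C[C:8]1(C)/[C:7](=C/Cl)[O:4][C:5]1=O`. The step drawn here, read from left to right, is a [2+2] cycloaddition of two ketenes to a 4-alkylidene beta-lactone (the diketene type).

Atom bookkeeping for later me, one partner at a time. The chlorine-bearing partner is `ClC=[C:7]=[O:4]`. Its central carbon is C7, doubly bonded to O4 on one side and to an unlabelled carbon on the other. That unlabelled carbon carries the chlorine and one hydrogen, so the chlorine sits next to a reacting atom and on none. The other partner is `C[C:8](C)=[C:5]=O`. Here C8 is the end carbon and carries two methyl groups, and it is doubly bonded to C5. C5 is the central carbon of this ketene, with an unlabelled oxygen doubly bonded on its far side. So the two methyl groups sit directly on a reacting atom, and C5, C7 and O4 carry nothing of their own beyond their double bonds.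

Now the bonds, read straight off the two sides. Two bonds form. C8-C7 forms between the carbon with the methyl groups and the central carbon of the chlorine-bearing partner. C5-O4 forms between the central carbon of the dimethyl partner and the oxygen of the chlorine-bearing one. Nothing breaks outright. C8-C5 drops to a single bond, and C7-O4 drops to a single bond.

The product is `C[C:8]1(C)/[C:7](=C/Cl)[O:4][C:5]1=O`. It holds a four-membered ring. Going round it: C8, C7, O4, C5, and back to C8. C7 and O4 come from the chlorine-bearing partner, C8 and C5 from the other. C8 keeps both methyl groups and now has four single bonds, two of them to C7 and C5. C7 keeps a double bond to the carbon with the chlorine and the hydrogen, and that double bond now stands outside the ring: this is the alkylidene of the name. C5 keeps its unlabelled oxygen as a carbonyl group, and with O4 beside it in the ring this makes the lactone's ester group.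

Energies are electronic, at B3LYP-D3(BJ)/def2-SVP in the gas phase, counted from the complex of the two partners; how far a bond has come means the share made of its change in Wiberg bond order between the path's two ends. This step's barrier is 13.5 kcal/mol and its reaction energy -32.7 kcal/mol. The saddle point has C8-C7 at 1.65 Å (bond order 0.71) and C5-O4 at 2.45 Å (bond order 0.12). The 251 steps of its class, computed alike, have a median of 33% for how far the two forming bonds have come at the saddle point, and eight of ten lie between 26% and 44%; here it is 43% on the mean: this step lies at the upper edge of that span, within a point of its end. Cut in two at their median reaction energy, -30.8 kcal/mol, these steps part so: the more downhill half has its saddle points at a median of 28%, the other half at 39%: in this class the bonds have come less far at the saddle points of the more downhill steps; this step is of the more downhill half. Three classes, computed alike and ordered by their median reaction energies, each with that median and, behind it, the median of how far the bonds have come at its saddle points: 120 steps of the kind a 1,3-dipolar cycloaddition of an azomethine imine to an alkene: -37.5 kcal/mol, 31%; this step's own class, 251 steps: -30.8 kcal/mol, 33%; 44 steps of the kind a loss of carbon dioxide from a 1,3,4-oxathiazol-2-one to a nitrile sulfide: +8.6 kcal/mol, 62%. Over the steps of this step's class the bond in C8-C7's place is the further along at the saddle point in 97 of every 100, the one in C5-O4's place in 0; in 3 the two are level or no call can be made; in this step C8-C7 is the further along. A next step of this step's class has 11 points to allow for around the class's median: eight of ten or more of its steps keep within that; less far the more downhill that next step is.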